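`C[C:6](C/[C:2](N)=[CH:3]/N)=[O:7]>>C[C@:6]12C[C@@:2]1(N)[C@H:3](N)[O:7]2` Of the ketone group, is the oxygen atom most negative at the start of the path, at the transition state, or at the end? As drawn, the starting material is a methyl ketone joined through a methylene group to an alkene that bears an amino group on each carbon. The product is a bicycle in which a cyclopropane and an oxetane share one edge. Two bonds form, C6-C2 and C3-O7.

Reactant end of the path, transition state, product end: in that order, the labelled atoms' IAO charges, at B3LYP-D3(BJ)/def2-SVP, in e: C2 0.01, -0.03, 0.07; C3 -0.06, 0.17, 0.19; O7 -0.40, -0.69, -0.47; C6 0.39, 0.33, 0.23. O7 is the carbonyl oxygen of the ketone and becomes the ring oxygen of the oxetane; of the three places it is at the transition state that O7 is most negative: by 0.29 e against the reactant end of the path, by 0.22 e against the product end. C3 is the outer alkene carbon, the one with a hydrogen and an amino group on it, and on the way to the transition state C3 has become more positive by 0.23 e: the largest such shift among the labelled atoms.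

Again reactant end, transition state, product end of the path: the Wiberg orders (IAO basis, at B3LYP-D3(BJ)/def2-SVP) of the bonds that change: C6-C2 0.02, 0.66, 0.92; C3-O7 0.01, 0.23, 0.85; C2-C3 1.71, 1.06, 0.94; C6-O7 1.87, 1.20, 0.95. C6-C2 joins the carbonyl carbon to the inner alkene carbon and closes the cyclopropane, while C3-O7 closes the oxetane; at the transition state C6-C2, which forms, has gone through 72% of its change in bond order, the most among the bonds that form or break, and C3-O7, which forms, through 27%, the least. The transition state has a single imaginary frequency of 756i cm-1; of the stretching of the two forming bonds in that mode C6-C2 makes up the largest share, 53%. The Wiberg orders of an atom's own changing bonds, summed at the reactant end of the path, then at the transition state, then at the product end: O7 (C3-O7 and C6-O7): 1.88, 1.43, 1.80, with its lowest value at the transition state; C3 (C3-O7 and C2-C3): 1.72, 1.29, 1.79, with its lowest value at the transition state. Of every 100 labelled atoms, in the steps computed for this set as this one was, that have two or more changing bonds and are more negative at the transition state than at either end of the path, the sum of these bonds' orders is lowest at the transition state, by 0.10 or more against both ends, in 95, neither lowest nor highest by that much in 5, and highest in 0; O7 is one of the 95 with the lowest sum at the transition state. For this closure of the amino enone to the bicycle through a ring of four reacting atoms, the calculation gives a 54.3 kcal/mol barrier in electronic energy above the minimum at the reactant end of the path at ωB97M-V/def2-TZVP//B3LYP-D3(BJ)/def2-SVP in the gas phase.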